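A: On seeing the structures, the forecaster thought of a hydrogen shift tied to the loss of ethane. The reactant is `CCCNC(C)C`, with labels `CC(C)[NH:1][CH2:9][CH2:7]C`. In the products, `[H]/[C-:9]=[NH+:1]/C(C)C` and `CC`, C9 keeps one hydrogen and N1 as its only neighbours.

B: Read the bonds off for me.

A: C9-H9 breaks, C9-C7 breaks, and C7-H9 forms. H9, C9 and C7 make a ring of three atoms at the saddle point.

B: What did the forecaster make of the cost?

A: The forecaster reasoned that two single bonds are given up for one new bond to hydrogen. It thought the lone pair on nitrogen would help the carbon that is left behind only somewhat. The forecaster concluded that the products should lie high above the reactant, and it inferred that the transition state should look like the products.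

B: And the geometry?

A: The forecaster pictured H9 bridging the two carbons in a tight arrangement. It reasoned that C9-C7 would have to stretch a great deal before H9 could shift at a workable angle. It expected C9-H9 to be strongly stretched as well. For the barrier the forecaster argued that the shift is awkward and that ethane should gain nothing until the carbon-carbon bond is essentially gone, so it expected a very high value.

B: Now the saddle point itself. What distances does the ring have?

A: The calculation gives lengths of 1.51 Å for C7-H9 and 1.18 Å for C9-H9 and 2.34 Å for C9-C7 at the transition state.

B: Bond orders next, but say what kind they are.

A: For the definitions, the bond orders are of Wiberg's kind, in the IAO basis and the charges are IAO charges, at B3LYP-D3(BJ)/def2-SVP on the data set's geometries. The calculation gives a bond order of 0.68 for C9-H9 at the transition state and a bond order of 0.52 for C9-C7. The new bond shows a bond order of 0.26 for C7-H9.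

B: How far has each bond changed?

A: In shares of the change: C9-C7 stands at 47% of its change in bond order, and C9-H9 stands at 28% of its change in bond order. For the new bond, C7-H9 stands at 27% of its change in bond order. Over the set, on average the three forming and breaking bonds stand at 34% of their change in bond order.

B: Does the bond to nitrogen respond?

A: The calculation gives a bond order of 1.35 for C9-N1.

B: Then the energies. State the convention.

A: As a convention, barriers are counted from the reactant as the data set optimised it on its own; unless something else is named they are given in electronic energy, in the gas phase, at B3LYP-D3/TZVP. The RGD1 data set gives the energies, at B3LYP-D3/TZVP; ours, on the set's geometries, are the bond orders and charges, at B3LYP-D3(BJ)/def2-SVP; the set assigned the saddle point to this reaction with a trained classifier, and it reports no path followed from it at a DFT level. The calculation gives a 74.1 kcal/mol barrier in electronic energy at B3LYP-D3/TZVP in the gas phase (above the reactant as the data set optimised it on its own).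

B: And the two sides against each other?

A: The calculation gives a reaction energy of 50.8 kcal/mol in electronic energy at B3LYP-D3/TZVP in the gas phase (between the molecules of the two sides, each as the data set optimised it on its own). For the back reaction it gives a reverse barrier in electronic energy at B3LYP-D3/TZVP in the gas phase (above the separate products, each as the data set optimised it on its own) that comes to 23.3 kcal/mol.

B: Take the verdicts one at a time. The barrier?

A: On the barrier: the blind forecast of 82.0 kcal/mol for the barrier in electronic energy at B3LYP-D3/TZVP in the gas phase (above the reactant as the data set optimised it on its own) was 7.9 kcal/mol too high.

B: The bond from C9 to hydrogen?

A: On C9-H9: the blind forecast of 1.48 Å for C9-H9 at the transition state was 0.30 Å too long.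

B: The carbon-carbon distance?

A: On C9-C7: the forecast of 2.15 Å for C9-C7 was 0.19 Å too short.

B: And the position of the transition state?

A: On its position: the blind forecast that the transition state would be late does not hold: the transition state is early.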